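`C=C/[CH:3]=[N+:2](/C)[O-:1].C[C:9]#[C:4]Br`

Five atoms make up the ring of reacting atoms at the saddle point of this step: O1, N2, C3, C4 and C9. The reaction as drawn is `C=C/[CH:3]=[N+:2](/C)[O-:1].C[C:9]#[C:4]Br>>C=C[C@H:3]1[N:2](C)[O:1][C:9](C)=[C:4]1Br`.

The step drawn here, read from left to right, is a 1,3-dipolar cycloaddition of a nitrone to an alkyne.

What does the nitrone bring? In `C=C/[CH:3]=[N+:2](/C)[O-:1]`, C3 is joined to N2 by a double bond and carries one hydrogen and a vinyl group. The carbon-carbon double bond of that vinyl group is drawn the same on both sides of the arrow. N2 carries a methyl group and a positive formal charge. O1 is bonded to N2 alone and carries a negative formal charge.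

What does the alkyne bring? In `C[C:9]#[C:4]Br`, C4 and C9 are joined by a triple bond. C4 carries bromine and C9 carries a methyl group, and neither of these two carbons bears a hydrogen.

Which new bonds join the two molecules? Two bonds form. C3-C4 joins the carbon of the nitrone to the alkyne carbon that carries bromine. O1-C9 joins the oxygen of the nitrone to the alkyne carbon that carries the methyl group. Every atom of both molecules stays in the one product.

Which bonds already drawn change their order? C3-N2 drops to a single bond. C4-C9 drops to a double bond.

What is new in the product? The structure `C=C[C@H:3]1[N:2](C)[O:1][C:9](C)=[C:4]1Br` holds a new five-membered ring, and the formal charges on N2 and O1 are gone. Bromine now stands on a ring carbon of the double bond, and C9, at the other end of that double bond, bears the methyl group and O1. C3 now carries four different groups, and it is drawn with a defined configuration.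

Both barriers count from the separated molecules, at B3LYP-D3(BJ)/def2-SVP, with geometries and harmonic frequencies of that level, as ideal gases at 298.15 K and 1 atm each; in this class two molecules meet at the saddle point. Added here are the changes in zero-point energy and thermal enthalpy and the entropy term, which is minus the temperature times the change in entropy. A correction of +12.8 kcal/mol leads from 9.4 kcal/mol in electronic energy to 22.2 kcal/mol in free energy. By itself the entropy term is +12.3 kcal/mol: two molecules that moved freely are one unit at the saddle point, and that motion is now vibration. Over 201 counted reactions of the class: a median of +13.1 kcal/mol, +12.0 kcal/mol to +14.2 kcal/mol for four in five; here it lies inside that range. What to try on a further reaction of the class: add 13.1 kcal/mol, allow a margin of 1.1 kcal/mol; at least four cases in five stayed inside that. This reaction's own sum, 22.5 kcal/mol, misses the computed 22.2 kcal/mol by 0.3 kcal/mol: inside the margin.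

How often such an estimate holds was counted on some computed cases of the class; for further cases it may hold less often.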